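`c1csc([C:8]#[N+:9][O-:7])c1.C[C:1]1=[CH:3]CCC1=O`

The bonds we have to make are C8-C1 and O7-C3, and we read them off the labelled reaction on the board: `c1csc([C:8]#[N+:9][O-:7])c1.C[C:1]1=[CH:3]CCC1=O>>C[C@:1]12C(=O)CC[C@H:3]1[O:7][N:9]=[C:8]2c1cccs1`. C1-C3 drops to a single bond, and C8-N9 drops from a triple to a double bond. C8 carries the thiophene ring and is bonded to N9, and N9 is bonded to O7. C1 carries the methyl group and is bonded to the ketone carbon, while C3 carries one hydrogen. As drawn, from left to right, this step is a 1,3-dipolar cycloaddition of a nitrile oxide to an alkene. At the transition state the reacting atoms C1, C3, O7, N9 and C8 form a ring of five atoms.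

We have one saddle point, then, and we want to quote its barrier. How high is it? In which kind of energy do we count, and from which zero?

We agree on the setting, unless another is named: electronic energy, ωB97M-V/def2-TZVP//B3LYP-D3(BJ)/def2-SVP, the gas phase, with a barrier measured from the separated molecules. Here the calculation finds a barrier that comes to 10.8 kcal/mol above the separated molecules, in electronic energy at ωB97M-V/def2-TZVP//B3LYP-D3(BJ)/def2-SVP in the gas phase.

Now we walk through the kinds of energy, one column at a time. Zero-point energy is the vibrational energy that a molecule retains even in its lowest state. With that term in place, the saddle point carries a barrier that comes to 11.8 kcal/mol above the separated molecules, in electronic energy with zero-point energy at ωB97M-V/def2-TZVP//B3LYP-D3(BJ)/def2-SVP in the gas phase. In the next column we write a barrier that comes to 11.3 kcal/mol above the separated molecules, in enthalpy at ωB97M-V/def2-TZVP//B3LYP-D3(BJ)/def2-SVP in the gas phase. For free energy, the computed entry is a barrier that comes to 25.2 kcal/mol above the separated molecules, in free energy (harmonic, 1 atm) at ωB97M-V/def2-TZVP//B3LYP-D3(BJ)/def2-SVP in the gas phase. Treating the low modes after Grimme brings us to a barrier that comes to 25.9 kcal/mol above the separated molecules, in free energy (low modes after Grimme, 1 atm) at ωB97M-V/def2-TZVP//B3LYP-D3(BJ)/def2-SVP in the gas phase. The standard state takes two entries of its own: a barrier that comes to 23.3 kcal/mol above the separated molecules, in free energy (harmonic, 1 M) at ωB97M-V/def2-TZVP//B3LYP-D3(BJ)/def2-SVP in the gas phase, and a barrier that comes to 24.0 kcal/mol above the separated molecules, in free energy (low modes after Grimme, 1 M) at ωB97M-V/def2-TZVP//B3LYP-D3(BJ)/def2-SVP in the gas phase.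

Up to here every count begins at the separated molecules. The two partners also form a complex, the minimum at the reactant end of the path, and we can start there instead. From that minimum the calculation places the saddle point at a barrier that comes to 19.3 kcal/mol above the complex of the two partners, in electronic energy at ωB97M-V/def2-TZVP//B3LYP-D3(BJ)/def2-SVP in the gas phase. The free-energy column, from the same start, holds a barrier that comes to 21.8 kcal/mol above the complex of the two partners, in free energy (harmonic, 1 atm) at ωB97M-V/def2-TZVP//B3LYP-D3(BJ)/def2-SVP in the gas phase.

How far apart do the two zeros lie? Counted from the complex of the two partners the barrier in electronic energy at B3LYP-D3(BJ)/def2-SVP in the gas phase is 11.0 kcal/mol higher than counted from the separated molecules. The depth of the complex is no sharp number here: in a double-zeta basis close partners borrow each other's basis functions, and that lowers both the complex and the transition state by a few kcal/mol against the separated molecules.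

And where does the step lead? The path ends with a -37.7 kcal/mol reaction energy between the minima at the two ends of the path, in electronic energy at ωB97M-V/def2-TZVP//B3LYP-D3(BJ)/def2-SVP in the gas phase. We also have a -28.1 kcal/mol reaction energy between the minima at the two ends of the path, in electronic energy at B3LYP-D3(BJ)/def2-SVP in the gas phase.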